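What happens to the atoms in this step, and how high is its barrier?

Look at which groups sit on the reacting atoms in the reaction as drawn: `CC(=O)O[CH:3]=[C:10](C)C.C[C:5](=[O:6])[O:1][OH:9]>>CC(=O)O[C@@H:3]1[C:10](C)(C)[O:9]1.C[C:5]([OH:6])=[O:1]`. The step drawn here, read from left to right, is an epoxidation of an alkene by a peracid (the Prilezhaev reaction).

The alkene `CC(=O)O[CH:3]=[C:10](C)C` is an enol acetate, and its double bond joins C3 and C10. C3 bears one hydrogen and the oxygen of the acetate group. C10 bears two methyl groups and no hydrogen. The second molecule, `C[C:5](=[O:6])[O:1][OH:9]`, is peracetic acid. Its carbon C5 bears a methyl group, has a double bond to O6 and has a single bond to O1. O1 is joined to O9, and O9 bears H9, which gives the molecule a peroxide link between two oxygens.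

Now count the changes. Three bonds form in this step: C3-O9, C10-O9 and H9-O6. Two bonds break: O9-O1 and O9-H9. Three further bonds change their order. C3-C10 drops to a single bond, C5-O6 drops to a single bond, and O1-C5 rises to a double bond. O9 passes from the peracid to the alkene, and H9 passes from O9 to O6.

What is new in `CC(=O)O[C@H:3]1[O:9][C:10]1(C)C` is a three-membered ring of two carbons and one oxygen, an epoxide. One ring carbon bears the acetate group and a hydrogen, and the other bears the two methyl groups. The second product, `C[C:5](=[O:1])[OH:6]`, is acetic acid, with O1 as its carbonyl oxygen and O6 bearing the former H9.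

Electronic energies in the gas phase, barriers from the separated molecules; both levels on geometries from B3LYP-D3(BJ)/def2-SVP. This step's barrier is 9.2 kcal/mol at B3LYP-D3(BJ)/def2-SVP and 10.6 kcal/mol at B3LYP-D3(BJ)/def2-TZVP: it moves by +1.4 kcal/mol. Of its class 176 steps are computed alike: for them that move has a median of +1.9 kcal/mol, and eight of ten lie between +0.8 kcal/mol and +3.0 kcal/mol: this step lies inside that span. What to allow for on a next step of this class computed alike: 1.1 kcal/mol around the barrier at B3LYP-D3(BJ)/def2-SVP with the class's median added, as in eight of ten or more of these steps. This step's own sum, 11.1 kcal/mol, misses its barrier at B3LYP-D3(BJ)/def2-TZVP by 0.5 kcal/mol: within the allowance; with nothing added the two barriers lie 1.4 kcal/mol apart; this step is one of the 176 steps counted.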